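`[N-:7]=[N+:1]=[O:4].N#CCOC(=O)[CH:2]=[CH2:5]`

The bonds to be made are O4-C2 and N7-C5, in the step `[N-:7]=[N+:1]=[O:4].N#CCOC(=O)[CH:2]=[CH2:5]>>N#CCOC(=O)[C@@H:2]1[O:4][N:1]=[N:7][CH2:5]1`.

The step drawn here, read from left to right, is a 1,3-dipolar cycloaddition of nitrous oxide to an alkene.

On the left stand two separate molecules. Nitrous oxide, `[N-:7]=[N+:1]=[O:4]`, is a chain of three atoms with N1 in the middle and with N7 and O4 at its ends; it is drawn with a positive charge on N1 and a negative charge on N7. Its partner, `[CH2:5]=[CH:2]C(=O)OCC#N`, is an ester of acrylic acid whose alcohol part is a cyanomethyl group, and its carbon-carbon double bond runs between C2 and C5. C2 is the alkene carbon that carries the ester group and one hydrogen, while C5 is the methylene end with two hydrogens. On the right stands one molecule, `N#CCOC(=O)[C@H:2]1[CH2:5][N:7]=[N:1][O:4]1`, a five-membered ring of O4, N1, N7, C5 and C2. The new bond O4-C2 joins the oxygen end of the chain to the carbon bearing the ester group, and the new bond N7-C5 joins the end nitrogen to the methylene end. C2-C5 drops to a single bond, and O4-N1 drops to a single bond. The product is drawn with the charges on N1 and N7 gone. C2 is now a stereocentre, drawn with one defined configuration.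

The two reaction energies told here are taken between the separate, relaxed molecules of the two sides, as the product side's energy less the reactant side's; in this class two molecules become one; a single level serves throughout, B3LYP-D3(BJ)/def2-SVP in the gas phase, for geometries and harmonic frequencies too; each species counts as an ideal gas at 1 atm, 298.15 K.

A correction of +13.6 kcal/mol leads from this step's reaction energy of -2.8 kcal/mol in electronic energy to 10.8 kcal/mol in free energy.

Two molecules end as one, so free motion has turned into vibration: the entropy term alone comes to +11.7 kcal/mol; beside the entropy term stands +1.9 kcal/mol of zero-point energy and thermal enthalpy.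

Taking every class together, over 22,021 computed steps in which two molecules become one, none larger than 28 non-hydrogen atoms, the median correction is +18.1 kcal/mol, four in five from +16.1 kcal/mol to +19.7 kcal/mol; for a step whose class is not counted, that gives: electronic reaction energy plus 18.1 kcal/mol, margin 2.0 kcal/mol. The margin is too narrow for some kinds of joining, though, whose correction is only about 15 kcal/mol.

Within the class, over 152 counted steps, the correction has its median at +14.3 kcal/mol; +13.6 kcal/mol to +15.3 kcal/mol holds four of five; the step told here stands at the lower end of that range.

Knowing the class sharpens the estimate: add 14.3 kcal/mol to the electronic reaction energy of a further step to reach the one in free energy, margin 1.0 kcal/mol, that range's farthest reach from its median; both margins are on the correction between the two kinds of energy, neither on the level's own error.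

The coarser rule, worked on this step, gives 15.3 kcal/mol where the calculation has 10.8 kcal/mol: 4.5 kcal/mol apart, outside the coarser rule's margin of 2.0 kcal/mol.

With the class's median instead, -2.8 kcal/mol plus 14.3 kcal/mol makes 11.5 kcal/mol, 0.7 kcal/mol away from the computed 10.8 kcal/mol, inside the class's margin of 1.0 kcal/mol; on this step the class's rule is the closer of the two.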